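`N#Cc1ccc([C:1](/[CH:6]=[CH:3]\[CH:5]=[CH2:4])=[CH2:8])cc1>>N#Cc1ccc([C:1]2=[CH:6][CH:3]=[CH:5][CH2:4][CH2:8]2)cc1`

`OC[C:1](/[CH:6]=[CH:3]\[CH:5]=[CH2:4])=[CH2:8]>>OC[C:1]1=[CH:6][CH:3]=[CH:5][CH2:4][CH2:8]1`

Each of the two reactions drawn here, read from left to right, is a 6 pi electrocyclic ring closure.

One group separates the two structures, the one on C1: the 4-cyanophenyl member carries a benzene ring there, with a cyano group on the ring carbon opposite the link to C1, and the hydroxymethyl member carries a methylene bearing a hydroxyl group. Everything else in the two molecules is drawn alike. Each is an open-chain conjugated triene, six carbons long, running C8, C1, C6, C3, C5, C4, with a double bond at each end and a central double bond, C3-C6, drawn cis. Both reactions change the same bonds. C4-C8 forms and closes the ring; no bond breaks. C1-C8, C3-C6 and C4-C5 each drop to a single bond, while C6-C1 and C5-C3 each rise to a double bond. The changed group sits on C1, which is bonded directly to C8, one of the two atoms joined by the new bond. C1 itself gains no new neighbour. Each product is a cyclohexadiene, a six-membered carbon ring, with the 4-cyanophenyl or hydroxymethyl group still in place on its diene.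

Electronic energy and the gas phase hold for every barrier here; for either member a barrier is the height above the reactant at its lowest located minimum; both levels are asked on one set of geometries, optimised at B3LYP-D3(BJ)/def2-SVP; which barrier is the lower is said only for gaps over 1.0 kcal/mol. The barriers at B3LYP-D3(BJ)/def2-SVP are 23.8 kcal/mol for the 4-cyanophenyl member and 26.0 kcal/mol for the hydroxymethyl member; the 4-cyanophenyl member's is the lower by 2.2 kcal/mol. At ωB97M-V/def2-TZVP the barrier is 27.0 kcal/mol for the 4-cyanophenyl member and 27.8 kcal/mol for the hydroxymethyl member: 0.8 kcal/mol apart, and so too close to call. The 4-cyanophenyl member's barrier moves by +3.2 kcal/mol from B3LYP-D3(BJ)/def2-SVP to ωB97M-V/def2-TZVP, the hydroxymethyl member's by +1.8 kcal/mol; taken as the hydroxymethyl member's barrier less the 4-cyanophenyl member's, the gap is +2.2 kcal/mol at B3LYP-D3(BJ)/def2-SVP and +0.8 kcal/mol at ωB97M-V/def2-TZVP, a move of 1.4 kcal/mol. Over 108 counted pairs, made of 88 reactions of this class, the median size of a barrier's move is 2.4 kcal/mol, that of a gap's move 0.7 kcal/mol; 1.4 kcal/mol or less holds for eight of ten gaps; where the gap is called at B3LYP-D3(BJ)/def2-SVP, in 74 pairs, the order holds at ωB97M-V/def2-TZVP in 47, turns in none and is too close to call in 27; this pair is one of those counted. If a further pair of this class is in question, take the gap at B3LYP-D3(BJ)/def2-SVP as the estimate of the gap at ωB97M-V/def2-TZVP, usually to within 1.4 kcal/mol; a barrier by itself moves by 2.4 kcal/mol in the median, at least twice as far as a gap (0.7 kcal/mol); none of these numbers says how accurate either level is. This pair's own move of the gap, 1.4 kcal/mol, lies within the 1.4 kcal/mol of eight in ten; the order of the two is called at B3LYP-D3(BJ)/def2-SVP and too close to call at ωB97M-V/def2-TZVP.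

How often such an estimate holds was counted on some computed cases of the class; for further cases it may hold less often.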